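Problem. For the rearrangement `[H]/N=[C:7](\[C:1](C)=[N:9]\O)[NH:3]O>>[H]/N=[C:7]1\[N:9](O)[C@@:1]1(C)[NH:3]O`, how high is the barrier, and which of the two forming bonds, N3-C1 or C7-N9, is further along at the transition state? On the convention wanted: energies are given in electronic energy at B3LYP-D3/TZVP in the gas phase, unless something else is named, and a barrier is counted from the reactant as the data set optimised it on its own. The RGD1 data set gives the energies, at B3LYP-D3/TZVP; ours, on the set's geometries, are the bond orders and charges, at B3LYP-D3(BJ)/def2-SVP; the set assigned the saddle point to this reaction with a trained classifier, and it reports no path followed from it at a DFT level.

Solution. Read the drawn structures side by side. In the reactant `[H]/N=[C:7]([NH:3]O)\[C:1](C)=[N:9]\O`, C7 carries an imine nitrogen, the hydroxylamino nitrogen N3 and the neighbouring carbon C1. C1 carries a methyl group and is double-bonded to the oxime nitrogen N9, which bears a hydroxyl group. In the product `[H]/N=[C:7]1\[N:9](O)[C@@:1]1(C)[NH:3]O`, N3 sits on C1, and N9 is bonded to both C1 and C7. C7, C1 and N9 therefore make a three-membered ring, with the imine outside it. Four bonds change as drawn. N3-C1 forms. C7-N9 forms. N3-C7 breaks. C1-N9 drops to a single bond. The reacting atoms N3, C1, N9 and C7 make a ring of four at the saddle point.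

What would one guess from the structures alone? The forecaster reasoned that the open reactant would give up the conjugation between its two carbon-nitrogen double bonds. It reasoned that the small ring of the product should be costly, and that the saddle point would pay part of that cost. The forecaster argued that the hydroxyl groups on both nitrogens would weaken them as nucleophiles, and that the methyl group would help only slightly. The forecaster pictured N3 bridging C1 and C7, and it expected the forming bond to be the longer of the two since N3 should remain closer to the carbon it leaves.

Now the height of the barrier. The calculation gives a barrier in electronic energy at B3LYP-D3/TZVP in the gas phase (above the reactant as the data set optimised it on its own) that comes to 94.8 kcal/mol. On the barrier: the blind forecast of 58.0 kcal/mol for the barrier in electronic energy at B3LYP-D3/TZVP in the gas phase (above the reactant as the data set optimised it on its own) was 36.8 kcal/mol too low. For the two sides the calculation gives a reaction energy of 42.8 kcal/mol in electronic energy at B3LYP-D3/TZVP in the gas phase (between the molecules of the two sides, each as the data set optimised it on its own). The back reaction has a reverse barrier in electronic energy at B3LYP-D3/TZVP in the gas phase (above the product as the data set optimised it on its own) that comes to 51.9 kcal/mol.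

Next, the geometry of the saddle point. The calculation gives 1.62 Å for N3-C1 and 2.50 Å for C7-N9 and 1.52 Å for N3-C7 at the transition state. On the forming bond of the migrating nitrogen: the forecast of 2.05 Å for N3-C1 was 0.43 Å too long. On its breaking bond: the forecast of 1.85 Å for N3-C7 was 0.33 Å too long.

The second question asks how far each forming bond has changed, which needs bond orders. On the terms: by bond order is meant the Wiberg bond order in the IAO basis, by charge the IAO charge, at B3LYP-D3(BJ)/def2-SVP on the data set's geometries. For the two forming bonds, the bond order of N3-C1 at the transition state, 0.67, is larger than that of C7-N9, 0.20. As shares of the whole change, N3-C1 has made 65% of its change in bond order at the transition state, and C7-N9 has made 18% of its change in bond order. For the breaking bond, N3-C7 has made 25% of its change in bond order. For the fourth changing bond the calculation gives a C1-N9 bond order of 1.42. On the average over the step: the three forming and breaking bonds have made 36% of their change in bond order on average, and the transition state is early. On the two forming bonds: N3-C1 is further along than C7-N9 at the transition state.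

The answer: a barrier of 94.8 kcal/mol in electronic energy at B3LYP-D3/TZVP in the gas phase (above the reactant as the data set optimised it on its own); N3-C1 further along than C7-N9 at the transition state.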